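`CC(C)(CC#N)[C:2]#[CH:7].C[BH:1]C`

Start with the alkyne. C7 is the terminal carbon and carries one hydrogen. C2, the inner alkyne carbon, is bonded to a quaternary carbon with two methyl groups and a methylene group on it, and that methylene group bears the cyano group. The other partner is a borane: B1 carries two methyl groups and one hydrogen, H1. The methyl groups, the methylene group and the cyano group are drawn alike on both sides. Written out, the step is `CC(C)(CC#N)[C:2]#[CH:7].C[BH:1]C>>CC(C)(CC#N)[C:2](=[CH2:7])[B:1](C)C`.

As drawn, from left to right, this step is a hydroboration of an alkyne by a free monomeric borane, boron and hydrogen adding to one side over four centres.

C2-B1 forms, C7-H1 forms, and B1-H1 breaks: two bonds made, one lost. The carbon-carbon triple bond between C2 and C7 is drawn as a double bond on the right. Boron ends up on C2, the carbon with the quaternary neighbour, and H1 ends up on C7, so C7 carries two hydrogens on the right.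

To follow all this along the path, two conventions are needed. Barriers are counted from the complex of the two partners; unless something else is named they are given in electronic energy, in the gas phase, at B3LYP-D3(BJ)/def2-SVP. By bond order is meant the Wiberg bond order in the IAO basis.

Along the path, the bonds to watch are C2-B1 and C7-H1, with B1-H1 beside them. 3% into the stretch of the path in which the bonds change, the electronic energy at B3LYP-D3(BJ)/def2-SVP in the gas phase stands at 4.2 kcal/mol above the complex of the two partners; C2-B1 is 2.43 Å long (bond order 0.16), C7-H1 is 2.37 Å long (0.01), B1-H1 is 1.22 Å long (0.94).

Where along this stretch does the transition state lie? The transition state comes at 36% of the stretch of the path in which the bonds change. How high is that point? The climb comes out as a barrier of 6.4 kcal/mol in electronic energy above the complex of the two partners at B3LYP-D3(BJ)/def2-SVP in the gas phase. Beside it stands a barrier of 6.4 kcal/mol in electronic energy above the complex of the two partners at ωB97M-V/def2-TZVP//B3LYP-D3(BJ)/def2-SVP in the gas phase.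

How much of the bond change has happened at that point? The three forming and breaking bonds have made 18% of their change in bond order at the transition state, on average: by that measure (under 40% early, over 60% late) it is early; where it lies on the way, in per cent of the stretch, is another measure. Which has come further there, C2-B1 or C7-H1? C2-B1 is further along than C7-H1 at the transition state. And how does C2-B1 stand against B1-H1 there? C2-B1 is further along than B1-H1 at the transition state.

Past the transition state, the atom to look at is H1, with its bonds to B1 and C7, and C2-B1 beside them. 50% into the stretch of the path in which the bonds change, the electronic energy at B3LYP-D3(BJ)/def2-SVP in the gas phase stands at 5.3 kcal/mol above the complex of the two partners; C2-B1 is 1.78 Å long (bond order 0.57), C7-H1 is 1.77 Å long (0.16), B1-H1 is 1.26 Å long (0.72). At 50% of that stretch the path is not yet at its end: the energy there lies 49.2 kcal/mol above the minimum at the product end of the path. The calculation gives a -43.9 kcal/mol reaction energy in electronic energy between the minima at the two ends of the path at B3LYP-D3(BJ)/def2-SVP in the gas phase for the whole step.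

Do the bonds change together or one after the other? Along the path C2-B1 changes before C7-H1.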